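Bonds to track in `C[N+:7](C)([CH2:8][C:9](N1CCCC1)=[CH2:4])[O-:3]>>C[N:7](C)[O:3][CH2:4][C:9](N1CCCC1)=[CH2:8]`: C4-O3 forms and C8-N7 breaks.

As drawn, from left to right, this step is a [2,3]-Meisenheimer rearrangement of an allylic amine oxide.

Reactant first. N7 carries two methyl groups, the oxide oxygen O3 and the methylene carbon C8; it bears the formal plus charge, and O3 bears the formal minus. C8 is attached to C9. The other two partners of C9 are the nitrogen of a pyrrolidine ring and the terminal methylene carbon C4, which is joined to C9 by the double bond. The reactant is an amine oxide and an enamine in one molecule. The chain to keep in mind runs O3, N7, C8, C9, C4, five atoms, with O3 and C4 at its two ends.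

On the product side, O3 stands between N7 and C4, and both formal charges are gone. C4-C9 drops to a single bond. C9-C8 rises to a double bond, and C8 is the terminal methylene carbon of the product. The product is a neutral hydroxylamine ether with the allyl unit on oxygen.

The structures are the gas-phase ones throughout, and a solvent model is laid on them in single-point calculations; one level serves throughout, B3LYP-D3(BJ)/def2-SVP, and the energies are electronic; barriers are heights above the reactant at its lowest located minimum.

In the gas phase this step's barrier is 16.4 kcal/mol; in a conductor-like polarizable continuum model of toluene it is 19.0 kcal/mol: the change of medium shifts the barrier by +2.6 kcal/mol.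

Taking the 91 counted steps of the class together, the median of the shifts is +2.4 kcal/mol, and +1.1 kcal/mol to +3.1 kcal/mol is the span of eight in ten; this step, itself counted, lies within that span.

As for a further step of this class, the barrier in the conductor-like model of toluene is estimated as the one in the gas phase plus 2.4 kcal/mol, the margin being 1.3 kcal/mol, the farthest that the span runs from its median; that margin is on the change of medium alone; more than half of the median shift is margin here (1.3 kcal/mol of 2.4 kcal/mol): the direction carries to a further step, the size much less so.

Carried out on this step, the rule gives 16.4 kcal/mol plus 2.4 kcal/mol, that is 18.8 kcal/mol, while the conductor-like model of toluene gives 19.0 kcal/mol, a distance of 0.2 kcal/mol, inside the margin; with nothing added the gap would be 2.6 kcal/mol. On the same geometries the more reliable ωB97M-V/def2-TZVP gives this step a gas-phase barrier of 27.7 kcal/mol.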